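`C[C@H:1]1[CH2:3][N:7](C)[C:8]1=O`

Which bonds among C1, C3, N7 and C8 have to be made and broken in `C[C@H:1]1[CH2:3][N:7](C)[C:8]1=O>>C[CH:1]=[CH2:3].C[N:7]=[C:8]=O`? The step drawn here, read from left to right, is a [2+2] cycloreversion of a beta-lactam to an alkene and an isocyanate.

Read the left side with me. What is the reactant? It is a four-membered ring of C1, C3, N7 and C8, and every atom of that ring is a reacting atom. What does each one carry? C1 is a ring carbon bearing one hydrogen and a methyl group; it is the one stereocentre of the molecule, and the drawing fixes its configuration. C3 is a methylene carbon, joined to C1 and N7. N7 is the ring nitrogen; it bears a methyl group and no hydrogen, and it is joined to C3 and C8. C8 is the carbonyl carbon, with its oxygen outside the ring, and it closes the ring by its bond to C1. The ring amide of this beta-lactam is therefore the link between N7 and C8.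

Now, which bonds are lost? C1-C8 breaks and C3-N7 breaks. These two are opposite sides of the ring, so the ring is cut into two pairs of atoms, C1 with C3 and N7 with C8. Does any bond form between atoms that were apart? None does, as drawn.

What is new on the right? C1-C3 rises to a double bond, giving propene, in which C1 bears its methyl group and one hydrogen and is no longer a stereocentre. N7-C8 rises to a double bond, giving methyl isocyanate, in which N7 bears its methyl group and C8 is doubly bonded to both N7 and the oxygen.

Counted from the reactant at its lowest located minimum; in this class one molecule passes through the saddle point; all at B3LYP-D3(BJ)/def2-SVP in the gas phase, the geometries and harmonic frequencies too. Vibrations keep half a quantum each even at absolute zero: the zero-point energy; its change on the way to the saddle point goes into the barrier. The barrier goes from 58.1 kcal/mol in electronic energy to 55.0 kcal/mol with zero-point energy: by -3.1 kcal/mol. 43 reactions counted for the class: a median correction of -3.3 kcal/mol, four in five between -3.5 kcal/mol and -2.5 kcal/mol. A margin of 0.8 kcal/mol around the electronic barrier less 3.3 kcal/mol took in at least four in five of these reactions: keep it for a further reaction. 58.1 kcal/mol less 3.3 kcal/mol leaves 54.8 kcal/mol; computed: 55.0 kcal/mol; the gap, 0.2 kcal/mol, lies inside the margin.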